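`C1C[N+:6]([O-:7])=[CH:9]C1.COC[C:5](C)=[S:3]`

Five atoms, O7, N6, C9, S3 and C5, make up the ring in which the bonds change in `C1C[N+:6]([O-:7])=[CH:9]C1.COC[C:5](C)=[S:3]>>COC[C@:5]1(C)[O:7][N:6]2CCC[C@@H:9]2[S:3]1`. As drawn, from left to right, this step is a 1,3-dipolar cycloaddition of a nitrone to a thiocarbonyl group. Partner A is `[O-:7][N+:6]1=[CH:9]CCC1`, which bears N6, O7 and C9, and partner B is `COC[C:5](C)=[S:3]`, which bears S3 and C5. Partner A is a five-membered ring in which N6 carries the formal positive charge and O7 the formal negative charge; C9, bearing one hydrogen, is doubly bonded to N6. In partner B, C5 is doubly bonded to S3 and bears a methyl group and a methoxymethyl group. Two bonds form, C9-S3 and O7-C5. C9-N6 drops to a single bond, and S3-C5 drops to a single bond, so the formal charges are gone in the product, where a new five-membered ring shares N6 and C9 with the old one. What do these bonds look like at the transition state, which partner gives electrons, and what does it cost to bend each partner into shape?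

The optimised transition state is endo and has lengths of 2.51 Å for C9-S3 and 1.96 Å for O7-C5 at the transition state. The path ends with C9-S3 measuring 1.88 Å at the product end of the path and O7-C5 measuring 1.47 Å. By bond order is meant the Wiberg bond order in the IAO basis, by charge the IAO charge, at B3LYP-D3(BJ)/def2-SVP. How far has each new bond come? The bond order of C9-S3 at the transition state, 0.32, is smaller than that of O7-C5, 0.41. C9-S3 has covered 32% of the way to its product bond order at the transition state, and O7-C5 has covered 42% of the way to its product bond order. On average the two forming bonds stand at 37% of their change in bond order. The pair shows a synchronicity of 0.87 at the transition state. The remaining ring bonds stand at a C9-N6 bond order of 1.42 at the transition state, an S3-C5 bond order of 1.40 and an O7-N6 bond order of 1.18. The transition state is early.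

Which way does charge move between the partners? Partner A has given up 0.16 e of charge at the transition state, and partner B has taken up 0.16 e of charge at the transition state. O7 carries -0.51 e on O7 at the reactant end of the path and then -0.41 e on O7 at the transition state. S3 carries -0.14 e on S3 at the reactant end of the path and then -0.23 e on S3 at the transition state.

Energies are given in free energy (low modes after Grimme, 1 M) at ωB97M-V/def2-TZVP//B3LYP-D3(BJ)/def2-SVP in the gas phase and a barrier is counted from the separated molecules, unless something else is named. What is the price of bending the two molecules? The electronic distortion energy of partner A at B3LYP-D3(BJ)/def2-SVP in the gas phase, 9.0 kcal/mol, and that of partner B, 9.2 kcal/mol, are about the same. Against this cost stands an electronic interaction energy of -28.0 kcal/mol between the two distorted partners at the transition state at B3LYP-D3(BJ)/def2-SVP in the gas phase. How high is the climb from the separated molecules? The calculation gives a barrier that comes to 8.2 kcal/mol above the separated molecules, in free energy (low modes after Grimme, 1 M) at ωB97M-V/def2-TZVP//B3LYP-D3(BJ)/def2-SVP in the gas phase. Where does the step end? It ends with a reaction energy of -15.1 kcal/mol between the separate, relaxed molecules of the two sides, in free energy (low modes after Grimme, 1 M) at ωB97M-V/def2-TZVP//B3LYP-D3(BJ)/def2-SVP in the gas phase.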